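`[N-:7]=[N+:3]=[O:1].COC[C:2](C(=O)OC)=[CH2:5]`

The ring to watch has five atoms: O1, N3, N7, C2 and C5. The reaction as drawn: `[N-:7]=[N+:3]=[O:1].COC[C:2](C(=O)OC)=[CH2:5]>>COC[C@:2]1(C(=O)OC)[N:7]=[N:3][O:1][CH2:5]1`. One partner is nitrous oxide, a chain of three atoms: N7 at one end with the formal negative charge, N3 in the middle with the formal positive charge, O1 at the other end. The other partner is an alkene, its double bond between C5 and C2. C5 is a bare methylene end, carrying two hydrogens and nothing else. C2 carries two groups: a methoxymethyl group and a methyl ester group, whose carbonyl carbon is bonded straight to C2. At the transition state that carbonyl group is s-cis: its oxygen lies on the same side of its bond to C2 as the double bond C5-C2. O1-C5 forms between the oxygen end of the chain and the methylene end, and N7-C2 forms between the nitrogen end and the substituted carbon; C5-C2 drops to a single bond, and O1-N3 drops to a single bond. The product has a new ring of five atoms and no formal charges; C5 now bears O1, and C2 now bears N7 beside its two groups.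

For this reaction's class there is a card (a summary in numbers, counted over reactions of one class), made from 33 reactions that we computed ourselves; as drawn, each is a 1,3-dipolar cycloaddition of nitrous oxide to an alkene; these reactions all pair nitrous oxide with N-allylmaleimide, or a monosubstituted or 1,1-disubstituted alkene; where a reaction has more than one path, the card counts the one that bonds the substituted carbon of the alkene to the nitrogen end of the dipole. The setting: electronic energy, ωB97M-V/def2-TZVP//B3LYP-D3(BJ)/def2-SVP, the gas phase; a barrier is measured from the separated molecules. From 27.2 kcal/mol to 31.8 kcal/mol run the middle eight tenths of the card's barriers; the median of all is 28.8 kcal/mol. The card's test on itself: each member is left out in turn and given the median of the others; the mean absolute error is 1.6 kcal/mol, and 73% of the estimates lie within two kcal/mol. Without this reaction in the count the card's median, its estimate, is 28.8 kcal/mol. The calculation on this reaction itself puts the barrier at 29.2 kcal/mol. That lies inside the span of the card's middle eight tenths. The estimate stands 0.4 kcal/mol too low, which is smaller than the 1.6 kcal/mol that the card errs by on the mean. At the saddle point, O1-C5 measures 1.97 Å to 2.07 Å in eight of ten of the card's reactions, 2.02 Å by the card's estimate and 1.98 Å in the calculation; N7-C2 measures 2.02 Å to 2.07 Å in eight of ten of the card's reactions, 2.05 Å by the card's estimate and 2.08 Å in the calculation.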